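In `CS[c:3]1[cH:7][cH:11][c:2]([O:5][CH2:6][CH:13]=[CH2:9])[cH:4][cH:10]1` the oxygen O5 links the ring carbon C2 to the allyl chain C6, C13, C9, whose terminal methylene is C9. Next to C2 in the ring stand C11 and C4, each bearing a hydrogen; the methylthio group sits on C3, opposite C2 in the six-membered ring. The product `CS[C:3]1=[CH:7][C@H:11]([CH2:9][CH:13]=[CH2:6])[C:2](=[O:5])[CH:4]=[CH:10]1` carries the allyl chain on C11, attached through C9, and a carbonyl group at C2. Reading one structure against the other, C11-C9 forms and O5-C6 breaks. C2-O5 rises to a double bond, C6-C13 rises to a double bond, and C13-C9 drops to a single bond. C11 becomes a saturated carbon that keeps its hydrogen, so the ring is left as a cyclohexadienone. At the saddle point the six atoms C11, C2, O5, C6, C13 and C9 form a ring, in the chair shape, and changes such as that of C7-C3 lie outside this ring. The saddle point and the minima on both sides were optimised at B3LYP-D3(BJ)/def2-SVP; every other level enters as a single point on those geometries. How high is the barrier of this step, and what number does each level attach to it? As a convention, what follows is electronic energy at B3LYP-D3(BJ)/def2-SVP in the gas phase wherever nothing else is named, with each barrier counted from the reactant at its lowest located minimum. The geometry's own level yields a 33.3 kcal/mol barrier in electronic energy above the reactant at its lowest located minimum at B3LYP-D3(BJ)/def2-SVP in the gas phase. Next comes a 34.8 kcal/mol barrier in electronic energy above the reactant at its lowest located minimum at B3LYP/6-31G(d)//B3LYP-D3(BJ)/def2-SVP in the gas phase. The saddle point then receives a 39.2 kcal/mol barrier in electronic energy above the reactant at its lowest located minimum at M06-2X/6-311+G(d,p)//B3LYP-D3(BJ)/def2-SVP in the gas phase. With the other basis set the calculation finds a 40.8 kcal/mol barrier in electronic energy above the reactant at its lowest located minimum at M06-2X/def2-TZVP//B3LYP-D3(BJ)/def2-SVP in the gas phase. The remaining single point stands at a 41.6 kcal/mol barrier in electronic energy above the reactant at its lowest located minimum at ωB97X-D/def2-SVP//B3LYP-D3(BJ)/def2-SVP in the gas phase.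

What does the product side cost? Computed for the geometry's own level is an 11.0 kcal/mol reaction energy in electronic energy between the separate, relaxed molecules of the two sides at B3LYP-D3(BJ)/def2-SVP in the gas phase. Beside it stands a 10.9 kcal/mol reaction energy in electronic energy between the separate, relaxed molecules of the two sides at B3LYP/6-31G(d)//B3LYP-D3(BJ)/def2-SVP in the gas phase. The following two levels yield a 10.3 kcal/mol reaction energy in electronic energy between the separate, relaxed molecules of the two sides at M06-2X/6-311+G(d,p)//B3LYP-D3(BJ)/def2-SVP in the gas phase and a 12.8 kcal/mol reaction energy in electronic energy between the separate, relaxed molecules of the two sides at M06-2X/def2-TZVP//B3LYP-D3(BJ)/def2-SVP in the gas phase. The list closes with a 9.6 kcal/mol reaction energy in electronic energy between the separate, relaxed molecules of the two sides at ωB97X-D/def2-SVP//B3LYP-D3(BJ)/def2-SVP in the gas phase.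

Now the shifts of the barrier against the geometry's own level, in the same order. In electronic energy in the gas phase, the change from B3LYP-D3(BJ)/def2-SVP to B3LYP/6-31G(d)//B3LYP-D3(BJ)/def2-SVP raises the barrier, counted from the reactant at its lowest located minimum, by 1.5 kcal/mol. In electronic energy in the gas phase, the change from B3LYP-D3(BJ)/def2-SVP to M06-2X/6-311+G(d,p)//B3LYP-D3(BJ)/def2-SVP raises the barrier, counted from the reactant at its lowest located minimum, by 5.9 kcal/mol. In electronic energy in the gas phase, the change from B3LYP-D3(BJ)/def2-SVP to M06-2X/def2-TZVP//B3LYP-D3(BJ)/def2-SVP raises the barrier, counted from the reactant at its lowest located minimum, by 7.5 kcal/mol. In electronic energy in the gas phase, the change from B3LYP-D3(BJ)/def2-SVP to ωB97X-D/def2-SVP//B3LYP-D3(BJ)/def2-SVP raises the barrier, counted from the reactant at its lowest located minimum, by 8.3 kcal/mol.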